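`Cl[C:4]#[N+:3][N-:7]c1ccccc1.C1CC1[C:1]#[CH:2]`

Two bonds have to be made here, C4-C1 and N7-C2, and no bond has to be broken outright. The step as drawn is `Cl[C:4]#[N+:3][N-:7]c1ccccc1.C1CC1[C:1]#[CH:2]>>Cl[c:4]1[n:3][n:7](-c2ccccc2)[cH:2][c:1]1C1CC1`. As drawn, from left to right, this step is a 1,3-dipolar cycloaddition of a nitrile imine to an alkyne.

Take the partners one at a time. In `Cl[C:4]#[N+:3][N-:7]c1ccccc1`, C4 carries the chlorine and is drawn with a triple bond to N3, N3 carries a positive formal charge and is joined to N7, and N7 carries a negative formal charge and the phenyl ring. In `[CH:2]#[C:1]C1CC1`, C1 carries the cyclopropyl ring, C2 carries the hydrogen, and the two are joined by a triple bond. The new bonds join the chain of C4, N3 and N7 at its two ends to the two alkyne carbons, so a ring of five atoms closes in `Cl[c:4]1[n:3][n:7](-c2ccccc2)[cH:2][c:1]1C1CC1`: C4, N3, N7, C2 and C1. On that ring the chlorine stands on C4, the phenyl ring on N7, the hydrogen on C2 and the cyclopropyl ring on C1. C1-C2 and C4-N3 both stay in place, each drawn as a triple bond on the left and as a ring bond on the right.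

What has to be worked out now is how the energy and the two new bonds run along the path. The level is B3LYP-D3(BJ)/def2-SVP in the gas phase, the energies are given in electronic energy and a barrier is counted from the complex of the two partners, unless something else is named. By bond order is meant the Wiberg bond order in the IAO basis, by charge the IAO charge.

Where does the transition state lie? The transition state lies at 21% of the stretch of the path in which the bonds change. The atoms to look at are C4 with C1 and N7 with C2: once 21% of the stretch of the path in which the bonds change lies behind, the electronic energy at B3LYP-D3(BJ)/def2-SVP in the gas phase has come to 7.2 kcal/mol above the complex of the two partners; C4-C1 measures 2.37 Å (bond order 0.19), N7-C2 measures 2.48 Å (0.16). How high is the climb? The calculation gives a 7.2 kcal/mol barrier at B3LYP-D3(BJ)/def2-SVP in the gas phase, in electronic energy, above the complex of the two partners. Beside it stands a 9.9 kcal/mol barrier at ωB97M-V/def2-TZVP//B3LYP-D3(BJ)/def2-SVP in the gas phase, in electronic energy, above the complex of the two partners. How far have the two new bonds come at the transition state? The two forming bonds have made 14% of their change in bond order at the transition state, on average: by that measure (under 40% early, over 60% late) it is early; where it lies on the way, in per cent of the stretch, is another measure.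

The path runs in one stage. Then look again at C4-C1 and N7-C2, the two bonds of the new ring that link the partners: once 98% of the stretch of the path in which the bonds change lies behind, the electronic energy at B3LYP-D3(BJ)/def2-SVP in the gas phase has come to 80.0 kcal/mol below the complex of the two partners; C4-C1 measures 1.47 Å (bond order 1.19), N7-C2 measures 1.47 Å (1.15). At 98% of that stretch the path is not yet at its end: the energy there lies 27.3 kcal/mol above the minimum at the product end of the path. The step as a whole comes to a -107.3 kcal/mol reaction energy at B3LYP-D3(BJ)/def2-SVP in the gas phase, in electronic energy, between the minima at the two ends of the path.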